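Which bonds have to be made and broken in `C/[N:1]=[CH:5]/[CH:6]=[CH:3]\[O:7][C:4](=O)C1CCC1>>C[N:1](/[CH:5]=[CH:6]\[CH:3]=[O:7])[C:4](=O)C1CCC1`? You have to make N1-C4 and break O7-C4. The step drawn here, read from left to right, is a 1,5-shift of an acyl group from oxygen to nitrogen. What do you find along the reactant? Its reacting chain runs through N1, C5, C6, C3 and O7. N1 bears a methyl group and is double-bonded to C5. C5, C6 and C3 each bear one hydrogen, and C6 is double-bonded to C3. O7 links C3 to the acyl carbon C4. And what sits at C4? It bears a carbonyl oxygen and a cyclobutane ring. What is new in the product? You now have an amide nitrogen: N1 bears the methyl group, C5 and C4. O7 is now the aldehyde oxygen on C3. Along the chain, N1-C5 drops to a single bond, C5-C6 rises to a double bond, C6-C3 drops to a single bond, and C3-O7 rises to a double bond. Counted from the reactant at its lowest located minimum: electronic energies, gas phase, geometries from B3LYP-D3(BJ)/def2-SVP throughout. This step's barrier is 14.8 kcal/mol at M06-2X/def2-TZVP and 13.9 kcal/mol at ωB97M-V/def2-TZVP: it moves by -0.9 kcal/mol. Over 146 steps of the class, computed alike, that change has a median of -0.9 kcal/mol; its middle eight tenths run from -1.8 kcal/mol to -0.5 kcal/mol: this step lies inside that span. Take the barrier at M06-2X/def2-TZVP of a next step computed alike and add the median of its class; the barrier at ωB97M-V/def2-TZVP should lie within 0.9 kcal/mol of that: of the steps counted, eight of ten or more bear that out. This step's own barriers, 14.8 kcal/mol at M06-2X/def2-TZVP and 13.9 kcal/mol at ωB97M-V/def2-TZVP, differ by 0.9 kcal/mol; adding the median gives 13.9 kcal/mol and leaves 0.0 kcal/mol: within the allowance. None of the 146 steps counted is this step.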